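Frontier orbital energies open the analysis of the step `C/[N+:8]([CH2-:3])=[CH:7]\[C:1](C)=O.C/[CH:4]=[CH:2]\CC#N>>C[N:8]1[CH2:3][C@@H:2](CC#N)[C@@H:4](C)[C@H:7]1[C:1](C)=O`. Partner A is `[CH2-:3]/[N+:8](C)=[CH:7]/[C:1](C)=O`, which bears C1, C3, C7 and N8, and partner B is `C/[CH:4]=[CH:2]\CC#N`, which bears C2 and C4. For partner A, the calculation places the HOMO of partner A at -5.2 eV at B3LYP-D3(BJ)/def2-SVP and the LUMO of partner A at -1.5 eV at B3LYP-D3(BJ)/def2-SVP. Partner B has the HOMO of partner B at -7.4 eV at B3LYP-D3(BJ)/def2-SVP and the LUMO of partner B at -0.2 eV at B3LYP-D3(BJ)/def2-SVP. Which of the two pairings of an occupied with an empty orbital has the narrower gap? The gap from the HOMO of partner B to the LUMO of partner A at B3LYP-D3(BJ)/def2-SVP, 5.9 eV, is larger than the gap from the HOMO of partner A to the LUMO of partner B at B3LYP-D3(BJ)/def2-SVP, 5.0 eV.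

The step drawn here, read from left to right, is a 1,3-dipolar cycloaddition of an azomethine ylide to an alkene. The drawing shows two bonds that must form, C7-C4 and C3-C2, and they close a five-membered ring of N8, C3, C2, C4 and C7. C4-C2 and C7-N8 each drop to a single bond. In partner A, C7 carries the carbonyl carbon C1, N8 carries a methyl group and C3 is a methylene end. In partner B, C4 bears a methyl group and C2 a cyanomethyl group. How long are the new bonds at the saddle point, how far has each come, and does charge pass between the partners?

The optimised endo structure, with the C1 carbonyl group s-cis to the reacting C7-N8 double bond, has C7-C4 at 2.49 Å and C3-C2 at 2.23 Å at the transition state. The bond orders are of Wiberg's kind, in the IAO basis and the charges are IAO charges, at B3LYP-D3(BJ)/def2-SVP. The forming bonds show a C7-C4 bond order of 0.25 at the transition state and a C3-C2 bond order of 0.36. Among the bonds present from the start, the structure has a C4-C2 bond order of 1.54 and a C3-N8 bond order of 1.35. Where does this point lie between reactant and product? On average the two forming bonds stand at 32% of their change in bond order, and the transition state is early. Along the path the bonds change in one stage.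

Now the charges on the atoms that join. Partner A shows a charge of -0.25 e on C7 at the reactant end of the path beside a charge of -0.18 e on C7 at the transition state, and a charge of -0.24 e on C3 at the reactant end of the path beside a charge of -0.19 e on C3 at the transition state. Partner B shows a charge of -0.10 e on C4 at the reactant end of the path beside a charge of -0.14 e on C4 at the transition state.

How high is the climb, and where does the step end? For the energies, here the level is ωB97M-V/def2-TZVP//B3LYP-D3(BJ)/def2-SVP in the gas phase, energies are told in electronic energy and a barrier is measured from the complex of the two partners, save where something else is named. The calculation gives a barrier that comes to 12.2 kcal/mol above the complex of the two partners, in electronic energy at ωB97M-V/def2-TZVP//B3LYP-D3(BJ)/def2-SVP in the gas phase. The path ends with a -42.2 kcal/mol reaction energy between the minima at the two ends of the path, in electronic energy at ωB97M-V/def2-TZVP//B3LYP-D3(BJ)/def2-SVP in the gas phase.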